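`C/N=[C:1](/O)[CH2:4][C-:6]=[NH2+:9]`

C1-C6 forms and C1-C4 breaks in this reaction: `C/N=[C:1](/O)[CH2:4][C-:6]=[NH2+:9]>>C/N=[C:1](/O)[C:6]([NH2:9])=[CH2:4]`. A carbon-carbon bond forms, a carbon-carbon bond breaks, a carbon-carbon single bond becomes a double bond and a carbon-nitrogen double bond becomes a single bond: this pattern the step shares with the other members of its class, steps that start from one molecule, all from a public data set, all recomputed at one level. Of a structure only the changing bonds, and which of them have an atom in common, decide on membership; 9 non-hydrogen atoms is the largest member's size. The reactant is a single open-chain molecule, neutral overall, with a formal negative charge on C6 and a formal positive charge on N9. C1 bears a hydroxyl group, a double bond to a nitrogen that carries a methyl group, and a single bond to C4. C4 is a methylene carbon with two hydrogens, bonded to C1 and to C6. C6 has no hydrogen; its neighbours are C4 and N9, and the bond between C6 and N9 is drawn double. N9 carries two hydrogens. In the same step, C6-N9 drops to a single bond, and C6-C4 rises to a double bond. At the saddle point three of the four labelled atoms form a ring, and the other labelled atom lies outside it. The product has no formal charges: C6 now bears C1, an amino group built on N9, and a double bond to C4, which is a terminal methylene carbon. In this class one molecule passes through the saddle point; its barriers here are measured from the minimum at the reactant end of the path, at B3LYP-D3(BJ)/def2-SVP, gas phase, on that level's own geometries and harmonic frequencies. The energy that vibrations keep at absolute zero, the zero-point energy, differs between starting point and saddle point: that difference is added to the electronic barrier. This step has an electronic barrier of 26.9 kcal/mol; with zero-point energy it stands at 25.3 kcal/mol: a correction of -1.6 kcal/mol. Over 114 counted steps of the class: a median correction of -1.7 kcal/mol, -2.2 kcal/mol to -1.3 kcal/mol for four in five; this step's correction lies inside that range. With only the electronic barrier of a further step in hand: take off 1.7 kcal/mol, keep 0.5 kcal/mol as margin; at least four of five counted steps lay inside. Checked on this step itself: 25.2 kcal/mol from the rule, 25.3 kcal/mol from the calculation, a distance of 0.1 kcal/mol, inside the margin.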